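The bonds to make and break can be read straight off the drawing, `[CH3:4][OH:6].C/[N:7]=[CH:8]/C1CC1>>[CH2:4]=[O:6].C[NH:7][CH2:8]C1CC1`: H4-C8 and H6-N7 form, H4-C4 and O6-H6 break. The step drawn here, read from left to right, is an uncatalysed transfer of two hydrogens from an alcohol to an imine. The alcohol is methanol, `[CH3:4][OH:6]`. Its carbon, C4, carries three hydrogens, H4 among them, and is joined to O6, which carries H6. There is no substituent on C4 beyond those hydrogens, and O6 has no other partner. The imine is `C/[N:7]=[CH:8]/C1CC1`. Its nitrogen, N7, bears a methyl group and is double-bonded to C8. C8 bears one hydrogen of its own and a cyclopropyl ring of three carbons, attached through one ring carbon. N7 carries no hydrogen in the drawing. Both molecules are neutral as drawn, and so are both products.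

Two hydrogens change places. H4 leaves C4 and ends on C8, carbon to carbon; H6 leaves O6 and ends on N7, oxygen to nitrogen. The alcohol gives up both, and the imine takes both. C4-O6 rises to a double bond and C8-N7 drops to a single bond. The other two hydrogens on C4 stay where they are, as does the hydrogen already on C8. No bond of the cyclopropyl ring and no bond to the methyl group stands among the changes, and no carbon-carbon bond forms or breaks. What comes out is formaldehyde, `C=O`, with its new carbon-oxygen double bond, and the secondary amine `C[NH:7][CH2:8]C1CC1`, whose N7 now bears a hydrogen and whose C8 now bears two.

On geometries from B3LYP-D3(BJ)/def2-SVP throughout: electronic energies in the gas phase, with barriers from the separated molecules. The barrier of this step: 26.5 kcal/mol at B3LYP/def2-SVP; 21.0 kcal/mol at B3LYP-D3(BJ)/def2-SVP; the move, -5.5 kcal/mol. Eight of ten of the 76 steps of its class computed alike show a move between -7.9 kcal/mol and -5.5 kcal/mol, with a median of -6.5 kcal/mol: this step lies at the upper edge of that span. What to allow for on a next step of this class computed alike: 1.4 kcal/mol around the barrier at B3LYP/def2-SVP with the class's median added, as in eight of ten or more of these steps. For this step too the sum came within the allowance: 20.0 kcal/mol, 1.0 kcal/mol from its barrier at B3LYP-D3(BJ)/def2-SVP; without the median added the miss is 5.5 kcal/mol; this step is one of the 76 steps counted. B3LYP-D3(BJ)/def2-SVP puts this step's barrier too low: on the same geometries ωB97M-V/def2-TZVP gives 31.2 kcal/mol.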